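Notes to self, one step to keep straight: `[CH2:5]=[S+:9][O-:4].O=C/[CH:8]=[CH:7]/C(F)(F)F>>O=C[C@H:8]1[O:4][S:9][CH2:5][C@@H:7]1C(F)(F)F`.

Groups come before anything else. On one side stands `[CH2:5]=[S+:9][O-:4]`: C5 is a bare methylene end with two hydrogens, double-bonded to S9, and S9 carries O4. The sulfur has a formal positive charge, the oxygen a formal negative one, and nothing else hangs on this three-atom chain. On the other side stands `O=C/[CH:8]=[CH:7]/C(F)(F)F`. Its C7-C8 double bond has a trifluoromethyl group on C7 and a formyl group on C8, drawn trans across the double bond, and each of these two carbons also carries one hydrogen.

What does the drawing ask for? The chain has two ends and the alkene has two carbons, so each end meets one carbon. The labels pair C5 with C7 and O4 with C8: the methylene end goes to the carbon bearing the trifluoromethyl group, the oxygen end to the carbon bearing the formyl group. Two bonds form, C5-C7 and O4-C8, in the same step, and no bond breaks as drawn. C5-S9 drops to a single bond, and so does C7-C8.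

The product, `O=C[C@H:8]1[O:4][S:9][CH2:5][C@@H:7]1C(F)(F)F`, is a five-membered ring, and going around it gives C8, O4, S9, C5, C7. The formyl group stays on C8, the trifluoromethyl group stays on C7, and both of these ring carbons are stereocentres as drawn. S9 and O4 carry no formal charge in the product.

At the saddle point the reacting atoms form a ring of five atoms, and the shape is exo, with the formyl group s-cis to the C7-C8 double bond. How high is the barrier to this ring closure?

No structure was relaxed in a solvent: each number there rests on single points at the gas-phase geometries and is set against the gas phase; energies are electronic, at B3LYP-D3(BJ)/def2-SVP, the barrier counted from the complex of the two partners; 0.5 kcal/mol or less counts as about the same.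

The calculation gives this step a barrier of 12.1 kcal/mol in the gas phase.

The conductor-like model lowers the barrier by 0.1 kcal/mol in acetonitrile and lowers it by 0.1 kcal/mol in toluene: both count as about the same as in the gas phase.

S9 stands between the two atoms that take up new bonds, C5 and O4.

SMD lowers the barrier by 0.9 kcal/mol in acetonitrile and lowers it by 0.6 kcal/mol in toluene.

The formyl group on C8 has its own carbon-oxygen double bond, drawn the same on both sides of the arrow.

Between the conductor-like model and SMD the barrier differs most for acetonitrile: by 0.8 kcal/mol, SMD's being the lower.

Charges are IAO charges.

The labelled atoms are C5, S9 and O4 of the three-atom chain and C7 and C8 of the alkene: C5-C7 and O4-C8 form, C5-S9 and C7-C8 each drop to a single bond, and S9-O4 is drawn single throughout.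

Signs aside, the labelled atoms bear 0.36 e less charge at the transition state than at the reactant end of the path.

In every 100 steps computed alike whose labelled atoms bear over 0.10 e less charge, signs aside, at the transition state, acetonitrile in the conductor-like model lowers the barrier in 31, raises it in 34 and leaves it about the same in 35: this step belongs to the 35 with about the same barrier; in SMD acetonitrile lowers this step's barrier. Oxidised sulfur needs a larger basis than def2-SVP. On the same geometries the more reliable ωB97M-V/def2-TZVP gives this step a gas-phase barrier of 20.7 kcal/mol.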